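Start at the reactant end of the path and read the reaction as drawn: `C[CH:8]1N(O)[C:6]1(C)[NH2:4].[O:3]=[CH2:5]>>[H]/[N:4]=[C:6](/C)N(O)[CH:8](C)[CH2:5][OH:3]`. What do you have on the left? One partner, `C[CH:8]1N(O)[C:6]1(C)[NH2:4]`, is a three-membered ring made of C6, C8 and a nitrogen that carries a hydroxyl group. C8 bears a methyl group and a hydrogen. C6 bears a methyl group and an amino group, whose nitrogen is N4, and one of the hydrogens on N4 is H4. The other partner, `[CH2:5]=[O:3]`, is formaldehyde, with its carbon C5 doubly bonded to O3.

Now compare the right-hand side, and you can list the changes yourselves. C8-C6 breaks. The nitrogen with the hydroxyl group keeps its bonds to C6 and to C8, so the three-membered ring opens into a chain. C8-C5 forms, and C5 and O3 now stand on C8 as a hydroxymethyl group. H4 has changed partners: N4-H4 breaks and O3-H4 forms. That leaves C6-N4, which rises to a double bond, and C5-O3, which drops to a single bond. Count the atoms involved, C8, C6, N4, H4, O3 and C5, and you have the ring of six atoms that the reacting atoms form at the transition state.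

For every number to come, note that what follows is electronic energy at B3LYP-D3(BJ)/def2-SVP in the gas phase wherever nothing else is named, with each barrier counted from the complex of the two partners. As for the bonds, by bond order is meant the Wiberg bond order in the IAO basis, by charge the IAO charge.

Now follow the path. Keep your eye on C8, with its bonds to C5 and C6, and on H4, with its bonds to N4 and O3. 24% into the stretch of the path in which the bonds change, the electronic energy at B3LYP-D3(BJ)/def2-SVP in the gas phase stands at 20.3 kcal/mol above the complex of the two partners; C8-C5 is 2.29 Å long (bond order 0.20), O3-H4 is 1.80 Å long (0.07), C8-C6 is 1.84 Å long (0.58), N4-H4 is 1.02 Å long (0.83).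

Where on the path does the transition state lie? The transition state comes at 44% of the stretch of the path in which the bonds change, and judged by how far the bond changes have come, the transition state is central. How high is it? The climb to it comes to a barrier of 26.3 kcal/mol in electronic energy above the complex of the two partners at B3LYP-D3(BJ)/def2-SVP in the gas phase. Beside that stands a barrier of 33.4 kcal/mol in electronic energy above the complex of the two partners at ωB97M-V/def2-TZVP//B3LYP-D3(BJ)/def2-SVP in the gas phase.

Do the bonds change together or one after the other? Along the path C8-C6 changes before O3-H4, and along the path C8-C6 changes before N4-H4. And which has come further at the transition state, C8-C6 or C8-C5? At the transition state, C8-C6 is further along than C8-C5.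

Now go past the transition state and return to the same atoms, C8 and H4. 76% into the stretch of the path in which the bonds change, the electronic energy at B3LYP-D3(BJ)/def2-SVP in the gas phase stands at 2.8 kcal/mol below the complex of the two partners; C8-C5 is 1.73 Å long (bond order 0.91), O3-H4 is 0.98 Å long (0.74), C8-C6 is 2.26 Å long (0.03), N4-H4 is 1.67 Å long (0.13). At 76% of that stretch the path is not yet at its end: the energy there lies 32.7 kcal/mol above the minimum at the product end of the path. The whole step has a reaction energy in electronic energy between the minima at the two ends of the path at B3LYP-D3(BJ)/def2-SVP in the gas phase that comes to -35.5 kcal/mol.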